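How high is the barrier between the two ends of this step? The step as drawn is `C[B@H-:6](c1cccc(C#N)c1)[N+:4](C)=[CH2:2]>>C[B:6](c1cccc(C#N)c1)[N:4](C)[CH3:2]`. As drawn, from left to right, this step is a hydride shift from boron to carbon in the Lewis adduct of a borane and an imine. The step starts from the Lewis adduct of the borane and the imine, and the B-N bond stays; the saddle point and the path are computed here for that adduct alone, in the gas phase.

Before any height, the structures have to be read. On the left, B6 carries a methyl group, an aryl ring with a cyano group, H6 and N4, and it bears the formal negative charge. N4 bears the formal positive charge and carries a methyl group as well as the methylene end, C2. On the right, B6 has lost H6 and C2 has become a methyl group on N4, with no formal charges left. B6 and C2 are both bonded to N4. As drawn, H6-C2 forms, B6-H6 breaks, and C2-N4 drops to a single bond.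

What has to be known next is the geometry of the saddle point. What are the reference lengths for the bond that breaks and the bond that forms? The path offers B6-H6 at 1.23 Å at the reactant end of the path and H6-C2 at 1.10 Å at the product end of the path. And between those ends? The optimised saddle point has 1.93 Å for H6-C2 and 1.27 Å for B6-H6 at the transition state.

Bond lengths are one measure, and bond orders are a second. The charges are IAO charges and the bond orders are of Wiberg's kind, in the IAO basis, at B3LYP-D3(BJ)/def2-SVP. How far has each bond come? H6-C2 has made 11% of its change in bond order at the transition state, and B6-H6 has made 20% of its change in bond order. On average the two forming and breaking bonds stand at 15% of their change in bond order. What of C2-N4 and B6-N4, the two bonds at the nitrogen? The same structure has a bond order of 1.52 for C2-N4 and a bond order of 0.63 for B6-N4.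

Does H6 carry charge with it as it leaves boron? The migrating atom shows -0.05 e on H6 at the reactant end of the path and 0.00 e on H6 at the transition state. The receiving atom shows -0.07 e on C2 at the reactant end of the path and 0.01 e on C2 at the transition state.

Where does the saddle point lie between reactant and product? This is an early transition state, and the path has a single stage.

Now the opening question can be put to the energies. The level is ωB97M-V/def2-TZVP//B3LYP-D3(BJ)/def2-SVP in the gas phase, the energies are given in free energy (harmonic, 1 M) and a barrier is counted from the reactant at its lowest located minimum, unless something else is named. Does the height hang on the choice of method? With the saddle point and the minima on both sides kept as optimised at B3LYP-D3(BJ)/def2-SVP, the barrier in free energy (harmonic, 1 M) above the reactant at its lowest located minimum in the gas phase comes to 29.3 kcal/mol at B3LYP-D3(BJ)/def2-SVP, 29.2 kcal/mol at B3LYP/6-31G(d), 29.7 kcal/mol at M06-2X/6-311+G(d,p), 29.4 kcal/mol at ωB97X-D/def2-TZVP and 29.1 kcal/mol at ωB97M-V/def2-TZVP. Does a surrounding continuum change it? At B3LYP-D3(BJ)/def2-SVP, in electronic energy, the SMD (solvation model based on density) continuum model of acetonitrile in place of the gas phase raises the barrier, counted from the reactant at its lowest located minimum, by 2.6 kcal/mol. And where does the step end? The step closes with a reaction energy of -29.0 kcal/mol at ωB97M-V/def2-TZVP//B3LYP-D3(BJ)/def2-SVP in the gas phase, in free energy (harmonic, 1 M), between the reactant and the product, each at its lowest located minimum.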